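In the step `O=[C:7]([CH:2]=[N+:1]=[N-:3])[CH2:5]CC(F)F>>[N:3]#[N:1].O=[C:7]=[CH:2][CH2:5]CC(F)F`, which molecules stand on each side, and what becomes of the bonds C5-C2, C5-C7 and C2-N1? The step drawn here, read from left to right, is a Wolff rearrangement. C5-C2 forms, and C5-C7 and C2-N1 break. The left side holds one molecule, the diazo ketone `[N-:3]=[N+:1]=[CH:2][C:7](=O)[CH2:5]CC(F)F`. In it C7 is a carbonyl carbon, bonded to oxygen, to C2 and to C5. C2 carries one hydrogen and the diazo group, in which N1 bears the formal positive charge and N3 the formal negative charge. C5 is a methylene carbon, the start of a chain that runs through a second methylene group to a difluoromethyl group. The right side holds two molecules. One is dinitrogen `[N:3]#[N:1]`, made up of N1 and N3, which carries no formal charges and has N1-N3 drawn as a triple bond, where the diazo group has it drawn double. The other is the ketene `O=[C:7]=[CH:2][CH2:5]CC(F)F`, in which C5 has passed from C7 to C2. C7-C2 rises to a double bond there. C7 now has two neighbours, oxygen and C2, each joined to it by a double bond, and C2 bears one hydrogen and C5. Electronic energies in the gas phase are used throughout; one set of geometries, optimised at B3LYP-D3(BJ)/def2-SVP, serves both levels; each reaction energy is taken between the separate, relaxed molecules of the two sides. The reaction energy of this step is -20.0 kcal/mol at B3LYP-D3(BJ)/def2-SVP, -32.2 kcal/mol at ωB97M-V/def2-TZVP; that is a shift of -12.2 kcal/mol. Within the class, over 110 counted steps, shifts run from -12.1 kcal/mol to -10.9 kcal/mol in eight cases of ten, with a median of -11.2 kcal/mol; this step is among those counted and lies under that span. On a further step of the class, the class's rule gives its reaction energy at ωB97M-V/def2-TZVP as the one at B3LYP-D3(BJ)/def2-SVP less 11.2 kcal/mol, with a margin of 0.9 kcal/mol, as far as that span reaches from the median; that margin is on the change of level alone. Applied to this step, the rule turns -20.0 kcal/mol into -31.2 kcal/mol (less 11.2 kcal/mol); the value computed at ωB97M-V/def2-TZVP is -32.2 kcal/mol, a gap of 1.0 kcal/mol, outside the margin.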